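`COCN1[CH2:1][CH:7]=[CH:5][CH2:8]1>>COCn1[cH:1][cH:7][cH:5][cH:8]1.[H][H]`

`CCN1[CH2:1][CH:7]=[CH:5][CH2:8]1>>CCn1[cH:1][cH:7][cH:5][cH:8]1.[H][H]`

As drawn, from left to right, either reaction is a loss of dihydrogen from a five-membered ring (a 1,4-elimination across the ring).

The two structures differ in one group on the ring nitrogen: methoxymethyl in the methoxymethyl member, ethyl in the ethyl member. Each reactant is a five-membered ring of one nitrogen and four carbons. The nitrogen is bonded to the methylene carbons C1 and C8; these are bonded in turn to the alkene carbons C7 and C5, which share the ring's one double bond. In both members, H1-C1 and C8-H8 break and H1-H8 forms. Within the ring, C1-C7 and C5-C8 each rise to a double bond, and C7-C5 drops to a single bond. The changed group stands outside the ring, on the nitrogen, an atom in none of the bonds that form or break; that nitrogen is the neighbour of C1 and C8. The products are dihydrogen and a pyrrole that carries the group of its member on nitrogen.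

Both media use one set of geometries, optimised in the gas phase; all barriers here are electronic energies from one level, B3LYP-D3(BJ)/def2-SVP; a gap is called only where it is larger than 1.0 kcal/mol; for either member a barrier is the height above the reactant at its lowest located minimum. In the gas phase one finds a barrier of 47.8 kcal/mol for the methoxymethyl member and of 45.5 kcal/mol for the ethyl member; between the two lies a gap of 2.3 kcal/mol, the ethyl member being the lower. The methoxymethyl member's barrier stands at 47.0 kcal/mol and the ethyl member's at 44.1 kcal/mol in a conductor-like polarizable continuum model of acetonitrile, a gap of 2.9 kcal/mol with the ethyl member as the lower. From the gas phase to the conductor-like model of acetonitrile the methoxymethyl member's barrier moves by -0.8 kcal/mol and the ethyl member's by -1.4 kcal/mol; the gap, the ethyl member's barrier less the methoxymethyl member's, goes from -2.3 kcal/mol to -2.9 kcal/mol: a move of 0.6 kcal/mol. Over 245 counted pairs, made of 213 reactions of this class, a single barrier moves by a median of 0.5 kcal/mol, the gap of a pair by a median of 0.1 kcal/mol, signs left aside; eight of ten gaps stay within 0.2 kcal/mol; counted over the 72 pairs whose gap is called in the gas phase: the same order in the conductor-like model of acetonitrile in 64, the other order in none, too close to call in 8; this pair is among those counted. If a further pair of this class is in question, what the gap is in the gas phase serves as the estimate in the conductor-like model of acetonitrile, and eight of ten stay within 0.2 kcal/mol of that; the barriers themselves move at least twice as far: 0.5 kcal/mol in the median against 0.1 kcal/mol; none of these numbers says how accurate the continuum model is. This pair's gap moves by 0.6 kcal/mol, beyond the allowance of 0.2 kcal/mol; the ethyl member has the lower barrier in the gas phase and in the conductor-like model of acetonitrile alike: the order holds.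

How often such an estimate holds was counted on some computed cases of the class; for further cases it may hold less often.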